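`C[C:5](C)=[CH2:7].N#Cc1cccc([C:2](=[O:10])[O:4][OH:8])c1>>C[C:5]1(C)[CH2:7][O:8]1.N#Cc1cccc([C:2]([OH:10])=[O:4])c1`

`C[C:5](CO)=[CH2:7].N#Cc1cccc([C:2](=[O:10])[O:4][OH:8])c1>>C[C@@:5]1(CO)[CH2:7][O:8]1.N#Cc1cccc([C:2]([OH:10])=[O:4])c1`

The two reactions shown share their class: either one, taken from left to right as drawn, is an epoxidation of an alkene by a peracid (the Prilezhaev reaction).

One group separates the two reactions: a methyl group on C5 in the methyl member is a hydroxymethyl group on C5 in the hydroxymethyl member. On the left-hand side of each reaction stand an alkene and the same peracid, a benzene ring that carries a cyano group and the peroxy acid group. The alkene has a double bond between C5 and the methylene end C7; in the methyl member C5 carries two methyl groups, in the hydroxymethyl member one methyl group and the hydroxymethyl group. In the peracid, C2 carries the carbonyl oxygen O10 and also O4, and O4 is bonded to O8, which bears H8. On the right-hand side of each reaction stand an epoxide, the three-membered ring of C5, C7 and O8, and a carboxylic acid with the former H8 on O10. For both members the right-hand side has the new bonds C7-O8, C5-O8 and H8-O10, and O8-H8 and O8-O4 are gone. C7-C5 drops to a single bond, C2-O10 drops to a single bond, and O4-C2 rises to a double bond. The hydroxymethyl group sits on C5, an atom whose bonds change: on the alkene carbon at the left, on the ring carbon at the right. Its carbon is bonded directly to C5, and its oxygen stands two bonds from C5.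

A difference of 1.0 kcal/mol or less is too close to call; above that, the lower reaction energy is the more negative or less positive one; what is compared throughout is the electronic reaction energy in the gas phase; at neither level is a structure relaxed again: reactants and products stand as optimised at B3LYP-D3(BJ)/def2-SVP; one definition serves both members: right-hand side less left-hand side, taken between the separate, relaxed molecules of the two sides.

Taken at M06-2X/def2-TZVP, the reaction energy is -55.8 kcal/mol in the methyl member's case and -58.0 kcal/mol in the hydroxymethyl member's: the hydroxymethyl member is lower in reaction energy by 2.2 kcal/mol.

The methyl member has a reaction energy of -52.6 kcal/mol at ωB97M-V/def2-TZVP, the hydroxymethyl member one of -54.9 kcal/mol; the hydroxymethyl member's reaction energy is the lower of the two, by 2.3 kcal/mol.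

Subtracting the methyl member's reaction energy from the hydroxymethyl member's gives the energy of a formal exchange: the hydroxymethyl member's reaction forwards, the methyl member's backwards.

On going from M06-2X/def2-TZVP to ωB97M-V/def2-TZVP the reaction energy of the methyl member shifts by +3.2 kcal/mol, the one of the hydroxymethyl member by +3.1 kcal/mol; the difference between the two changes by 0.1 kcal/mol, from -2.2 kcal/mol to -2.3 kcal/mol.

For this class the count runs over 570 pairs, which draw on 412 reactions: this change of level shifts a reaction energy by 3.1 kcal/mol and the difference within a pair by 0.1 kcal/mol, median sizes; in eight pairs out of ten the difference changes by at most 0.4 kcal/mol; ranking is possible at M06-2X/def2-TZVP for 315 pairs: at ωB97M-V/def2-TZVP the ranking comes out the same in 292, opposite in none, too close to call in 23; this pair was itself counted.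

Looking ahead to the next pair of this class, carry the difference at M06-2X/def2-TZVP over unchanged; eight times out of ten the difference at ωB97M-V/def2-TZVP lies within 0.4 kcal/mol of that; in 292 of the 315 ranked pairs the lower member stays the same; one reaction energy alone shifts by 3.1 kcal/mol in the median, at least double the 0.1 kcal/mol of a difference; agreement between the two settings is counted; the accuracy of either level is a separate matter.

Held against that rule, this pair's difference changes by 0.1 kcal/mol, within the rule's 0.4 kcal/mol; the ranking is the same both times: the hydroxymethyl member lies lower at M06-2X/def2-TZVP and at ωB97M-V/def2-TZVP.

How often such an estimate holds was counted on some computed cases of the class; for further cases it may hold less often.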